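What sits on the reacting atoms? The diazo compound `C[CH:3]=[N+:2]=[N-:9]` has a methyl group and a hydrogen on C3. C3 is bonded to N2, and N2 is bonded to the terminal nitrogen N9, which carries no group. The alkyne `COc1cccc(C[C:7]#[CH:5])c1` has a hydrogen on C5 and a methylene group on C7, and that methylene group links the triple bond to a benzene ring with a methoxy group.

Which atoms have to meet? Each end of the diazo unit, C3 and N9, must find one end of the triple bond, and there are two ways to match them. One way is the substituted carbon at nitrogen path: `C[CH:3]=[N+:2]=[N-:9].COc1cccc(C[C:7]#[CH:5])c1>>COc1cccc(C[C:7]2=[CH:5][C@H:3](C)[N:2]=[N:9]2)c1`. Here C3-C5 forms and N9-C7 forms in the same step. The other way is the substituted carbon at carbon path: `C[CH:3]=[N+:2]=[N-:9].COc1cccc(C[C:7]#[CH:5])c1>>COc1cccc(C[C:7]2=[CH:5][N:9]=[N:2][C@@H:3]2C)c1`. Here C3-C7 forms and N9-C5 forms in the same step. Each product is a ring of five atoms, and on either path C3-N2 drops to a single bond and C5-C7 drops to a double bond. In the product of the substituted carbon at nitrogen path, C7 is bonded to N9 and to C5; in the product of the other path, C7 is bonded to C3 and to C5. The drawings stop there, and the height of each barrier is still an open question.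

The forecaster reasoned that C3 would be the nucleophilic end of the diazo compound. It expected the occupied orbital of the diazo compound to meet the empty orbital of the alkyne, and it argued that this empty orbital would have its larger lobe on C5. The forecaster thought that C3 should bond to C5 and that N9 should close onto C7. The forecaster argued that pairing C3 with the bare C5 would keep the methyl group clear of the substituted C7. The forecaster expected that the substituted carbon at nitrogen path would have the lower barrier.

Here the level is ωB97M-V/def2-TZVP//B3LYP-D3(BJ)/def2-SVP in the gas phase, energies are told in electronic energy and a barrier is measured from the separated molecules, save where something else is named. Concerning the barriers, the blind forecast that the substituted carbon at nitrogen path would have the lower barrier does not hold: the barrier in electronic energy above the separated molecules at ωB97M-V/def2-TZVP//B3LYP-D3(BJ)/def2-SVP in the gas phase on the substituted carbon at carbon path, 13.5 kcal/mol, and that on the substituted carbon at nitrogen path, 14.5 kcal/mol, are about the same.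

How wide is the gap between these two numbers? The barrier in electronic energy above the separated molecules at ωB97M-V/def2-TZVP//B3LYP-D3(BJ)/def2-SVP in the gas phase of the substituted carbon at nitrogen path and that of the substituted carbon at carbon path lie 0.9 kcal/mol apart, which counts as about the same. Does that gap single out a path? The substituted carbon at carbon path and the substituted carbon at nitrogen path lie too close to name a winner.

What has to be known next is how the two saddle points compare. At each transition state the reacting atoms form a ring of five atoms. Two terms need fixing for what comes next: by bond order is meant the Wiberg bond order in the IAO basis, by charge the IAO charge, at B3LYP-D3(BJ)/def2-SVP. How far along the path does each saddle point stand? The transition state is early in both paths. And how far have the forming bonds and the diazo ends come? The two paths are about the same in the mean share of their change in bond order that the two forming bonds have made, the charge on C3 and the charge on N9, all at the transition state.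

Where, then, can a difference still be found? One place to look is how evenly the two forming bonds share the change: the synchronicity at the transition state of the substituted carbon at carbon path, 0.89, is larger than that at the transition state of the substituted carbon at nitrogen path, 0.82. What charge do the two alkyne carbons carry at each saddle point? One path shows -0.26 e on C5 at the transition state of the substituted carbon at carbon path beside -0.07 e on C7. The other shows -0.26 e on C5 at the transition state of the substituted carbon at nitrogen path beside -0.05 e on C7.

Do the two products differ in energy? The reaction energy in electronic energy between the separate, relaxed molecules of the two sides at ωB97M-V/def2-TZVP//B3LYP-D3(BJ)/def2-SVP in the gas phase on the substituted carbon at carbon path, -59.8 kcal/mol, and that on the substituted carbon at nitrogen path, -60.2 kcal/mol, are about the same.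

One check remains for a sceptic: the same two barriers from the method that supplied the geometries. The barrier in electronic energy above the separated molecules at B3LYP-D3(BJ)/def2-SVP in the gas phase on the substituted carbon at carbon path, 10.2 kcal/mol, is lower than that on the substituted carbon at nitrogen path, 11.3 kcal/mol.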